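Look first at the groups on the reacting atoms in `C=C/[CH:8]=[N+:3](/C)[O-:5].CC(=O)OCC[C:9]#[CH:4]>>C=C[C@H:8]1[N:3](C)[O:5][CH:4]=[C:9]1CCOC(C)=O`. C8 carries a vinyl group and stands next to N3, which bears a methyl group and the formal positive charge, while O5 bears the formal negative charge. In the other molecule C4 is the terminal carbon of the triple bond, and C9 carries a two-carbon chain that ends in an acetate ester. The step drawn here, read from left to right, is a 1,3-dipolar cycloaddition of a nitrone to an alkyne. What must change? Two bonds form, C8-C9 and O5-C4, while C8-N3 drops to a single bond and C4-C9 drops to a double bond. The product holds a five-membered ring of C8, N3, O5, C4 and C9.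

What would you guess from these structures alone? The forecaster reasoned that the nitrone would lose its conjugation on the way up, and it expected the vinyl group on C8 to add a cost of its own. The forecaster judged the ester too remote to conjugate with the triple bond, so it expected a plain terminal alkyne with no special activation. For the end of the path, the forecaster reasoned that two new single bonds and a ring that keeps a double bond would release energy. The forecaster judged that the weak nitrogen-oxygen bond would take back some of that gain.

Now fix your terms. The setting, unless another is named: electronic energy, ωB97M-V/def2-TZVP//B3LYP-D3(BJ)/def2-SVP, the gas phase, with a barrier measured from the separated molecules. How high is the saddle point? The calculation gives a barrier of 13.3 kcal/mol at ωB97M-V/def2-TZVP//B3LYP-D3(BJ)/def2-SVP in the gas phase, in electronic energy, above the separated molecules. The blind forecast of 18.0 kcal/mol for the barrier in electronic energy above the separated molecules at ωB97M-V/def2-TZVP//B3LYP-D3(BJ)/def2-SVP in the gas phase was 4.7 kcal/mol too high.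

Where else can you start the count? Start from the minimum at the reactant end of the path and you read a barrier of 21.3 kcal/mol at ωB97M-V/def2-TZVP//B3LYP-D3(BJ)/def2-SVP in the gas phase, in electronic energy, above the complex of the two partners. Counted from the complex of the two partners the barrier in electronic energy at B3LYP-D3(BJ)/def2-SVP in the gas phase is 10.6 kcal/mol higher than counted from the separated molecules. Keep basis-set superposition in mind: with a double-zeta basis, partners that sit close use each other's basis functions, so the complex and the saddle point both come out a few kcal/mol too low relative to the separated molecules.

What does the method do to the number? Level after level on the same structures (the saddle point and the minima on both sides, from B3LYP-D3(BJ)/def2-SVP), the barrier in electronic energy above the separated molecules in the gas phase reads 8.8 kcal/mol at B3LYP-D3(BJ)/def2-SVP, 18.0 kcal/mol at B3LYP/6-31G(d), 7.3 kcal/mol at PBE0-D3(BJ)/def2-SVP, 12.4 kcal/mol at PBE0-D3(BJ)/def2-TZVP and 13.3 kcal/mol at ωB97M-V/def2-TZVP. Take the shifts one at a time. Going from B3LYP-D3(BJ)/def2-SVP to B3LYP/6-31G(d)//B3LYP-D3(BJ)/def2-SVP, in electronic energy in the gas phase, raises the barrier, counted from the separated molecules, by 9.2 kcal/mol. Next, going from B3LYP-D3(BJ)/def2-SVP to PBE0-D3(BJ)/def2-SVP//B3LYP-D3(BJ)/def2-SVP, in electronic energy in the gas phase, lowers the barrier, counted from the separated molecules, by 1.5 kcal/mol. Finally, going from B3LYP-D3(BJ)/def2-SVP to PBE0-D3(BJ)/def2-TZVP//B3LYP-D3(BJ)/def2-SVP, in electronic energy in the gas phase, raises the barrier, counted from the separated molecules, by 3.6 kcal/mol.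

And if you surround the molecules with a continuum? Going from the gas phase to a conductor-like polarizable continuum model of toluene at B3LYP-D3(BJ)/def2-SVP, in electronic energy, raises the barrier, counted from the separated molecules, by 2.9 kcal/mol, and going from the gas phase to the SMD (solvation model based on density) continuum model of toluene at B3LYP-D3(BJ)/def2-SVP, in electronic energy, raises the barrier, counted from the separated molecules, by 3.4 kcal/mol. Going from the gas phase to a conductor-like polarizable continuum model of acetonitrile at B3LYP-D3(BJ)/def2-SVP, in electronic energy, raises the barrier, counted from the separated molecules, by 5.2 kcal/mol, and going from the gas phase to the SMD (solvation model based on density) continuum model of acetonitrile at B3LYP-D3(BJ)/def2-SVP, in electronic energy, raises the barrier, counted from the separated molecules, by 5.1 kcal/mol.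

Where does the step lead? On the reaction energy, the blind forecast of -38.0 kcal/mol for the reaction energy in electronic energy between the separate, relaxed molecules of the two sides at ωB97M-V/def2-TZVP//B3LYP-D3(BJ)/def2-SVP in the gas phase was 7.7 kcal/mol too high. The calculation has a -45.7 kcal/mol reaction energy at ωB97M-V/def2-TZVP//B3LYP-D3(BJ)/def2-SVP in the gas phase, in electronic energy, between the separate, relaxed molecules of the two sides. The path shows a -36.9 kcal/mol reaction energy at ωB97M-V/def2-TZVP//B3LYP-D3(BJ)/def2-SVP in the gas phase, in electronic energy, between the minima at the two ends of the path. The step also carries a -32.1 kcal/mol reaction energy at B3LYP-D3(BJ)/def2-SVP in the gas phase, in electronic energy, between the minima at the two ends of the path.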